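`c1ccc([C@H:8]([F:3])[CH2:4][SiH3:1])nc1`

Is there one number for the barrier of this step, or several, and what does each of them count?

Start with the drawing. C8 carries F3, one hydrogen and a pyridine ring, joined through the ring carbon next to the nitrogen. C4 is a methylene group bonded to C8, and it carries the silyl group, whose silicon is Si1. So fluorine and silicon start on neighbouring carbons.

Written out with its labels, the step is `c1ccc([C@H:8]([F:3])[CH2:4][SiH3:1])nc1>>[F:3][SiH3:1].c1ccc([CH:8]=[CH2:4])nc1`. Si1-F3 forms, Si1-C4 and C8-F3 break, and C4-C8 rises to a double bond. The step drawn here, read from left to right, is a four-centre beta-elimination of a 2-substituted ethylsilane.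

What might one look for from the structures alone? The forecaster reasoned that with no base or nucleophile present the step must pass through a four-membered arrangement of Si1, C4, C8 and F3. That arrangement should cost energy. The forecaster expected the pyridine ring on C8 and the silyl group on C4 to stabilise a polar transition state and so reduce the barrier. For the overall energy, the forecaster expected the strong silicon-fluorine bond and a new carbon-carbon double bond conjugated with the ring to make the step run downhill.

Now to the calculation, and first to what its energies mean. Energies are given in electronic energy at ωB97M-V/def2-TZVP//B3LYP-D3(BJ)/def2-SVP in the gas phase, unless something else is named, and a barrier is counted from the reactant at its lowest located minimum. The calculation finds a barrier in electronic energy above the reactant at its lowest located minimum at ωB97M-V/def2-TZVP//B3LYP-D3(BJ)/def2-SVP in the gas phase that comes to 32.9 kcal/mol. The blind forecast of 32.0 kcal/mol for the barrier in electronic energy above the reactant at its lowest located minimum at ωB97M-V/def2-TZVP//B3LYP-D3(BJ)/def2-SVP in the gas phase was 0.9 kcal/mol too low, which counts as a hit.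

That figure is where our walk begins, because you asked about several numbers, and we can go from one kind of energy to the next. The first stop is zero-point energy, where the path has a barrier in electronic energy with zero-point energy above the reactant at its lowest located minimum at ωB97M-V/def2-TZVP//B3LYP-D3(BJ)/def2-SVP in the gas phase that comes to 31.1 kcal/mol. Enthalpy comes next, with a barrier in enthalpy above the reactant at its lowest located minimum at ωB97M-V/def2-TZVP//B3LYP-D3(BJ)/def2-SVP in the gas phase that comes to 31.2 kcal/mol. Free energy brings a barrier in free energy (harmonic, 1 atm) above the reactant at its lowest located minimum at ωB97M-V/def2-TZVP//B3LYP-D3(BJ)/def2-SVP in the gas phase that comes to 30.9 kcal/mol. The other standard state leaves a barrier in free energy (harmonic, 1 M) above the reactant at its lowest located minimum at ωB97M-V/def2-TZVP//B3LYP-D3(BJ)/def2-SVP in the gas phase that comes to 30.9 kcal/mol.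

The treatment of low modes after Grimme gives each vibration an entropy between that of a harmonic oscillator and that of a free rotor, the softer the vibration the closer to the rotor, while zero-point energy and enthalpy stay harmonic. With the low modes handled that way, we arrive at a barrier in free energy (low modes after Grimme, 1 atm) above the reactant at its lowest located minimum at ωB97M-V/def2-TZVP//B3LYP-D3(BJ)/def2-SVP in the gas phase that comes to 31.1 kcal/mol, and the other standard state brings a barrier in free energy (low modes after Grimme, 1 M) above the reactant at its lowest located minimum at ωB97M-V/def2-TZVP//B3LYP-D3(BJ)/def2-SVP in the gas phase that comes to 31.1 kcal/mol.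

Now keep the geometries and change the level. The barrier in electronic energy above the reactant at its lowest located minimum in the gas phase, always with the saddle point and the minima on both sides as optimised at B3LYP-D3(BJ)/def2-SVP, comes to 34.8 kcal/mol at B3LYP-D3(BJ)/def2-SVP, 32.8 kcal/mol at B3LYP-D3(BJ)/6-31G(d), 39.1 kcal/mol at ωB97X-D/def2-SVP and 32.9 kcal/mol at ωB97M-V/def2-TZVP. Take the shifts one at a time. In electronic energy in the gas phase, the change from B3LYP-D3(BJ)/def2-SVP to B3LYP-D3(BJ)/6-31G(d)//B3LYP-D3(BJ)/def2-SVP lowers the barrier, counted from the reactant at its lowest located minimum, by 2.0 kcal/mol. In electronic energy in the gas phase, the change from B3LYP-D3(BJ)/def2-SVP to ωB97X-D/def2-SVP//B3LYP-D3(BJ)/def2-SVP raises the barrier, counted from the reactant at its lowest located minimum, by 4.3 kcal/mol.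

Last comes the surrounding medium, in four continuum settings. Going from the gas phase to a conductor-like polarizable continuum model of toluene at B3LYP-D3(BJ)/def2-SVP, in electronic energy, lowers the barrier, counted from the reactant at its lowest located minimum, by 2.4 kcal/mol. Going from the gas phase to the SMD (solvation model based on density) continuum model of toluene at B3LYP-D3(BJ)/def2-SVP, in electronic energy, lowers the barrier, counted from the reactant at its lowest located minimum, by 1.9 kcal/mol. Going from the gas phase to a conductor-like polarizable continuum model of acetonitrile at B3LYP-D3(BJ)/def2-SVP, in electronic energy, lowers the barrier, counted from the reactant at its lowest located minimum, by 4.5 kcal/mol. Going from the gas phase to the SMD (solvation model based on density) continuum model of acetonitrile at B3LYP-D3(BJ)/def2-SVP, in electronic energy, lowers the barrier, counted from the reactant at its lowest located minimum, by 4.7 kcal/mol.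

And where does the step lead? The path ends with a -17.6 kcal/mol reaction energy in electronic energy between the minima at the two ends of the path at ωB97M-V/def2-TZVP//B3LYP-D3(BJ)/def2-SVP in the gas phase. Its minima also show a -14.5 kcal/mol reaction energy in electronic energy between the minima at the two ends of the path at B3LYP-D3(BJ)/def2-SVP in the gas phase. The separated molecules show a -12.8 kcal/mol reaction energy in electronic energy between the separate, relaxed molecules of the two sides at ωB97M-V/def2-TZVP//B3LYP-D3(BJ)/def2-SVP in the gas phase. The blind forecast of -18.0 kcal/mol for the reaction energy in electronic energy between the separate, relaxed molecules of the two sides at ωB97M-V/def2-TZVP//B3LYP-D3(BJ)/def2-SVP in the gas phase was 5.2 kcal/mol too low.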